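`C/[N:2]=[N+:5](\C)[N-:9]C.FC[C:1]#[CH:6]>>C[N:2]1[N:5](C)[N:9](C)[C:1](CF)=[CH:6]1`

`COC(=O)[N-:9]/[N+:5](C)=[N:2]/C.FC[C:1]#[CH:6]>>COC(=O)[N:9]1[N:5](C)[N:2](C)[CH:6]=[C:1]1CF`

The two reactions drawn here belong to one class: read from left to right, each is a 1,3-dipolar cycloaddition of an azimine to an alkyne.

In the methyl member and the methoxycarbonyl member alike, the alkyne is the same: a three-carbon chain with a hydrogen on the end carbon C6 and a fluoromethyl group on C1. The three-nitrogen backbone of the azimine is also common to both. N2 carries a methyl group and is drawn double-bonded to N5, which carries another methyl group and the formal positive charge; N9, single-bonded to N5, carries the formal negative charge. Two bonds form, N2-C6 and N9-C1, and no bond breaks. N2-N5 drops to a single bond, and C6-C1 goes from a triple bond to a double bond. The one change between the members is the group on N9: a methyl group in the methyl member, a methoxycarbonyl group in the methoxycarbonyl member, attached through its carbonyl carbon. That group sits directly on a reacting atom, one that takes on a new bond to C1. Each product is a neutral five-membered ring of N2, N5, N9, C1 and C6, with the double bond between C1 and C6, the fluoromethyl group on C1 next to N9, and methyl groups on N2 and N5.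

A gap is called only where it is larger than 1.0 kcal/mol; electronic energy and the gas phase apply to every barrier here; either member's barrier starts from the separated molecules; each structure is the one optimised at B3LYP-D3(BJ)/def2-SVP, whatever the level of its energy.

For the methyl member the barrier at B3LYP-D3(BJ)/def2-SVP is 19.2 kcal/mol, for the methoxycarbonyl member it is 4.1 kcal/mol; between the two lies a gap of 15.1 kcal/mol, the methoxycarbonyl member being the lower.

At ωB97M-V/def2-TZVP the barrier is 23.9 kcal/mol for the methyl member and 11.1 kcal/mol for the methoxycarbonyl member, a gap of 12.8 kcal/mol with the methoxycarbonyl member as the lower.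

Going from B3LYP-D3(BJ)/def2-SVP to ωB97M-V/def2-TZVP, the barrier of the methyl member moves by +4.7 kcal/mol, that of the methoxycarbonyl member by +7.0 kcal/mol; with its sign, as the methoxycarbonyl member's barrier less the methyl member's, the gap reads -15.1 kcal/mol and then -12.8 kcal/mol: a move of 2.3 kcal/mol.

Across 354 counted pairs of 297 reactions in this class, a single barrier moves by a median of 6.0 kcal/mol, the gap of a pair by a median of 0.5 kcal/mol, signs left aside; eight of ten gaps stay within 1.6 kcal/mol; where the gap is called at B3LYP-D3(BJ)/def2-SVP, in 213 pairs, the order holds at ωB97M-V/def2-TZVP in 187, turns in 1 and is too close to call in 25; this pair is among those counted.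

Should a further pair of this class come up, the gap at ωB97M-V/def2-TZVP is estimated as the gap at B3LYP-D3(BJ)/def2-SVP, plus or minus 1.6 kcal/mol in eight cases of ten; the barriers themselves move at least twice as far: 6.0 kcal/mol in the median against 0.5 kcal/mol; these numbers leave aside how near either level comes to the truth.

This pair's own move of the gap, 2.3 kcal/mol, lies beyond the 1.6 kcal/mol that covers eight cases of ten; the methoxycarbonyl member has the lower barrier at B3LYP-D3(BJ)/def2-SVP and at ωB97M-V/def2-TZVP alike: the order holds.

How often such an estimate holds was counted on some computed cases of the class; for further cases it may hold less often.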